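Start with what is drawn. The reactant `CC(=O)O/[CH:5]=[CH:1]/[CH2:9][CH2:7]/[CH:8]=[CH:2]/C` is an open chain with two double bonds, both trans. C5, at one end of the reacting chain, carries the acetoxy group through its oxygen. C2, at the other end, carries a methyl group. Between the two double bonds lie the methylene carbons C9 and C7, joined by a single bond. In the product `CC(=O)O[C@H:5]([C@@H:2](C)[CH:8]=[CH2:7])[CH:1]=[CH2:9]` C2-C5 forms and C7-C9 breaks. C8-C7 and C9-C1 each rise to a double bond, while C2-C8 and C1-C5 each drop to a single bond. The reacting atoms form a ring of six atoms at the transition state, in a chair shape.

The forecaster reasoned that the parent rearrangement of this type sets the scale for the climb. It thought that the oxygen on C5 would stabilise the transition state mildly, and that the methyl group on C2 would help weakly. The barrier was therefore expected to come out somewhat under that of the parent case. For the reaction energy, the forecaster argued that turning two internal double bonds into two terminal vinyl groups should cost energy. It reasoned that losing the link between the ester oxygen and its double bond would add to that cost, and that the new branched framework would give part of it back. An energy cost was what it expected for the step.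

Before any value, the convention: energies are given in electronic energy at ωB97M-V/def2-TZVP//B3LYP-D3(BJ)/def2-SVP in the gas phase, unless something else is named, and a barrier is counted from the reactant at its lowest located minimum. For this chair saddle point the calculation finds a barrier in electronic energy above the reactant at its lowest located minimum at ωB97M-V/def2-TZVP//B3LYP-D3(BJ)/def2-SVP in the gas phase that comes to 39.2 kcal/mol. The blind forecast of 31.5 kcal/mol for the barrier in electronic energy above the reactant at its lowest located minimum at ωB97M-V/def2-TZVP//B3LYP-D3(BJ)/def2-SVP in the gas phase lies 7.7 kcal/mol under the calculated value. On the balance between the two sides, the blind forecast of 5.0 kcal/mol for the reaction energy in electronic energy between the separate, relaxed molecules of the two sides at ωB97M-V/def2-TZVP//B3LYP-D3(BJ)/def2-SVP in the gas phase lies 4.6 kcal/mol over the calculated value.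

The starting point of the count comes next. Counting from the end of the path itself yields a barrier in electronic energy above the minimum at the reactant end of the path at ωB97M-V/def2-TZVP//B3LYP-D3(BJ)/def2-SVP in the gas phase that comes to 39.2 kcal/mol.

Now the same geometries with other methods: on the geometries optimised at B3LYP-D3(BJ)/def2-SVP, the saddle point's and those of the minima on both sides, the barrier in electronic energy above the reactant at its lowest located minimum in the gas phase comes to 34.4 kcal/mol at B3LYP-D3(BJ)/def2-SVP, 39.5 kcal/mol at ωB97X-D/6-311+G(d,p), 40.7 kcal/mol at ωB97X-D/def2-SVP, 40.2 kcal/mol at ωB97X-D/def2-TZVP and 39.2 kcal/mol at ωB97M-V/def2-TZVP. Set against the geometry's own method, in electronic energy in the gas phase, the change from B3LYP-D3(BJ)/def2-SVP to ωB97X-D/def2-TZVP//B3LYP-D3(BJ)/def2-SVP raises the barrier, counted from the reactant at its lowest located minimum, by 5.7 kcal/mol.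

Solvent models close the survey. For the polar medium, going from the gas phase to the SMD (solvation model based on density) continuum model of acetonitrile at B3LYP-D3(BJ)/def2-SVP, in electronic energy, moves the barrier, counted from the reactant at its lowest located minimum, by 0.3 kcal/mol, which counts as about the same. For the other one, going from the gas phase to the SMD (solvation model based on density) continuum model of toluene at B3LYP-D3(BJ)/def2-SVP, in electronic energy, moves the barrier, counted from the reactant at its lowest located minimum, by 0.1 kcal/mol, which counts as about the same.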